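Bonds to make and break in `C[C:9](=[O:2])[CH:1]=[C:4]=[O:6].CC(C)(C)C[CH:8]=[O:7]>>CC(C)(C)C[C@H:8]1[O:2][C:9](C)=[CH:1][C:4](=[O:6])[O:7]1`: O2-C8 forms and C4-O7 forms, and no bond breaks outright as drawn. The rest is bookkeeping of bond orders. C9-C1 rises to a double bond. O2-C9 drops to a single bond. C1-C4 drops to a single bond. C8-O7 drops to a single bond. C4-O6 is drawn double on both sides of the arrow.

Note to self: read the partners one at a time. `C[C:9](=[O:2])[CH:1]=[C:4]=[O:6]` is an acylketene. C9 carries a methyl group and the carbonyl oxygen O2, C1 carries one hydrogen, and C4 is the ketene carbon, double-bonded to C1 and to O6. So the chain O2, C9, C1, C4 is four atoms long, with O2 at one end and C4 at the other. `CC(C)(C)C[CH:8]=[O:7]` is an aldehyde. C8 carries one hydrogen and a methylene that bears a tert-butyl group, and O7 is its carbonyl oxygen. That makes a two-atom unit, C8 and O7.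

Lay that unit across the ends of the chain: O2 meets C8, and C4 meets O7. Now count around `C[C:9]1=[CH:1][C:4](=[O:6])[O:7][C@@H:8](CC(C)(C)C)[O:2]1`: O2, C9, C1, C4, O7, C8, six atoms, so the product is a six-membered ring with both new bonds in it. In that ring C8 is an acetal carbon, holding O2, O7, its hydrogen and the methylene, and it is a stereocentre as drawn. C4 keeps O6 as its carbonyl oxygen and is now a ring ester carbon, bonded to O7. C9 keeps its methyl group, and the ring double bond runs from C9 to C1. All of this happens in one step, so the number to ask for is the barrier of that step.

Each number in a solvent rests on single points at the gas-phase geometries, in electronic energy at B3LYP-D3(BJ)/def2-SVP, and is set against the gas phase; the barrier is counted from the complex of the two partners; up to 0.5 kcal/mol counts as about the same. The calculation gives this step a barrier of 4.0 kcal/mol in the gas phase. Acetonitrile raises the barrier by 1.2 kcal/mol in the conductor-like model and raises it by 0.8 kcal/mol in SMD. Toluene raises the barrier by 0.7 kcal/mol in the conductor-like model and raises it by 0.5 kcal/mol in SMD: the second counts as about the same as in the gas phase. In the conductor-like model the barrier comes out about the same in acetonitrile and in toluene: 0.5 kcal/mol apart. The charges are IAO charges. The labelled atoms are C1, C4, C9, O2 and O6 of the acylketene and C8 and O7 of the aldehyde; at them O2-C8 and C4-O7 form, C9-C1 rises to a double bond, and O2-C9, C1-C4 and C8-O7 each drop to a single bond. At the transition state the labelled atoms bear about as much charge, signs aside, as at the reactant end of the path. In every 100 steps computed alike whose labelled atoms bear about as much charge, signs aside, at the transition state, acetonitrile in the conductor-like model lowers the barrier in 47, raises it in 18 and leaves it about the same in 35: this step belongs to the 18 with the higher barrier; in SMD acetonitrile raises this step's barrier.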